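Student: When a paper quotes a barrier for this hydrogen transfer, how far does that number depend on the level it is quoted at?

Tutor: Let us start with what the drawn structures tell us. The first molecule is `[BH3-:4][NH3+:3]`. In it B4 carries a formal negative charge and N3 a formal positive one, the two atoms are joined to each other, and every other neighbour of either atom is a hydrogen. H4 sits on B4 and H3 sits on N3. The second molecule is `C/[N:7]=[CH:9]/c1ccncc1`. Its reacting atoms are N7 and C9, drawn with a double bond between them. N7 bears a methyl group, and C9 bears one hydrogen and a pyridine ring, a six-membered ring with one nitrogen, attached through the carbon opposite that nitrogen.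

Now look at the products, `[BH2:4][NH2:3]` and `C[NH:7][CH2:9]c1ccncc1`. H3 has left N3, so H3-N3 breaks, and H3-N7 forms. H4 has left B4, so B4-H4 breaks, and H4-C9 forms. Two hydrogens cross from one molecule to the other in the same step. C9-N7 drops to a single bond, and the formal charges on B4 and N3 are gone in the product as drawn.

That is what the drawings give. What they leave open are the energies. How high is the saddle point of this double transfer? What does each level make of that height?

To speak of energies we need a convention: barriers are counted from the separated molecules; unless something else is named they are given in electronic energy, in the gas phase, at B3LYP-D3(BJ)/def2-SVP. The saddle point and the minima on both sides were optimised at that level, and every other level is a single point on those same structures.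

At the geometry's own level the calculation finds a barrier in electronic energy above the separated molecules at B3LYP-D3(BJ)/def2-SVP in the gas phase that comes to 6.8 kcal/mol. The step comes with a -24.8 kcal/mol reaction energy in electronic energy between the separate, relaxed molecules of the two sides at B3LYP-D3(BJ)/def2-SVP in the gas phase.

Next I keep the name of the method and change only the basis set. This yields a barrier in electronic energy above the separated molecules at B3LYP-D3(BJ)/6-31G(d)//B3LYP-D3(BJ)/def2-SVP in the gas phase that comes to 9.3 kcal/mol. As for the shift, set against B3LYP-D3(BJ)/def2-SVP, B3LYP-D3(BJ)/6-31G(d)//B3LYP-D3(BJ)/def2-SVP raises the barrier, counted from the separated molecules, by 2.6 kcal/mol, both in electronic energy in the gas phase. The reaction energy here is a -22.7 kcal/mol reaction energy in electronic energy between the separate, relaxed molecules of the two sides at B3LYP-D3(BJ)/6-31G(d)//B3LYP-D3(BJ)/def2-SVP in the gas phase.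

Then comes a level with another name altogether. The computed result is a barrier in electronic energy above the separated molecules at M06-2X/6-311+G(d,p)//B3LYP-D3(BJ)/def2-SVP in the gas phase that comes to 11.1 kcal/mol. Set against B3LYP-D3(BJ)/def2-SVP, M06-2X/6-311+G(d,p)//B3LYP-D3(BJ)/def2-SVP raises the barrier, counted from the separated molecules, by 4.3 kcal/mol, both in electronic energy in the gas phase. Beside it stands a -28.4 kcal/mol reaction energy in electronic energy between the separate, relaxed molecules of the two sides at M06-2X/6-311+G(d,p)//B3LYP-D3(BJ)/def2-SVP in the gas phase.

One level remains. For the two sides it has a -27.1 kcal/mol reaction energy in electronic energy between the separate, relaxed molecules of the two sides at ωB97X-D/def2-TZVP//B3LYP-D3(BJ)/def2-SVP in the gas phase. For the saddle point we get a barrier in electronic energy above the separated molecules at ωB97X-D/def2-TZVP//B3LYP-D3(BJ)/def2-SVP in the gas phase that comes to 12.7 kcal/mol. Set against B3LYP-D3(BJ)/def2-SVP, ωB97X-D/def2-TZVP//B3LYP-D3(BJ)/def2-SVP raises the barrier, counted from the separated molecules, by 5.9 kcal/mol, both in electronic energy in the gas phase.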